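As drawn, the reactant `C[CH:2](C)CC(C)[C:9](=O)[OH:1]` is a branched carboxylic acid. C9 is the carboxyl carbon and carries the hydroxyl oxygen O1 beside its carbonyl oxygen. C2 lies further down the chain, separated from C9 by a methylene group and by a carbon that bears a methyl group. C2 itself holds two methyl groups and the hydrogen H2, which makes it a tertiary centre. The products are the ketone `CC1C[C:2](C)(C)[C:9]1=O`, whose ring has four members as drawn, and water. Four bonds are involved. C2-C9 forms and O1-H2 forms, while C2-H2 breaks and C9-O1 breaks. In the transition state the reacting atoms make up a ring of four atoms.

A forecast made from the structures alone can be retold briefly. The forecaster reasoned that nothing in the molecule offers help, since there is neither acid nor base nor a polar medium. It reasoned that the moving hydrogen sits on an unactivated carbon and that the carbon-oxygen bond to be given up should be a strong one. The forecaster thought that the tertiary character of C2 would weaken its bond to H2 somewhat, but it expected the closing of a small ring with a carbonyl group to be costly. A very demanding barrier was therefore expected. The forecaster judged that the step should cost energy overall, so it expected a late transition state. On the hydrogen, the forecaster pictured H2 stretching away from C2 until O1 would come within reach, so the loss of the bond to carbon was expected to precede the gain of the bond to oxygen. The forecaster assumed that all four changes would pass through one saddle point, so a path in a single stage was expected.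

Two conventions are needed to follow the path. For the energies, what follows is electronic energy at B3LYP-D3(BJ)/def2-SVP in the gas phase wherever nothing else is named, with each barrier counted from the minimum at the reactant end of the path. For the bonds, by bond order is meant the Wiberg bond order in the IAO basis.

The place to look is the top of the profile, where all four reacting atoms are engaged with each other. There, 46% into the stretch of the path in which the bonds change, the electronic energy at B3LYP-D3(BJ)/def2-SVP in the gas phase stands at 87.4 kcal/mol above the minimum at the reactant end of the path; C2-C9 is 2.08 Å long (bond order 0.35), O1-H2 is 1.20 Å long (0.43), C2-H2 is 1.49 Å long (0.30), C9-O1 is 1.84 Å long (0.43). This is the saddle point itself: the transition state comes at 46% of the stretch of the path in which the bonds change. Regarding its position, the blind forecast that the transition state would be late does not hold: judged by how far the bond changes have come, the transition state is central.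

The four-atom ring invites the question how the two bonds to H2 relate along the path. For the bond to carbon, C2-H2 reaches half of its change at 42% of the stretch of the path in which the bonds change, and for the bond to oxygen, O1-H2 reaches half of its change at 47% of that stretch. The blind forecast that C2-H2 would change before O1-H2 along the path does not hold: along the path C2-H2 and O1-H2 change together. What can be said about the new carbon-carbon bond is limited to the saddle point, where C2-H2 is further along than C2-C9 at the transition state and at the transition state, C2-C9 is less advanced than C9-O1.

Beyond the saddle point the matter of interest is the state of the water molecule and of the ring bond at the end of the stretch. In the computed path, 99% into the stretch of the path in which the bonds change, the electronic energy at B3LYP-D3(BJ)/def2-SVP in the gas phase stands at 51.6 kcal/mol above the minimum at the reactant end of the path; C2-C9 is 1.69 Å long (bond order 0.85), O1-H2 is 0.96 Å long (0.86), C2-H2 is 2.39 Å long (0.00), C9-O1 is 2.21 Å long (0.11). As to the form of the profile, the blind forecast that the path would run in one stage holds: the path runs in one stage.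

There remains the height of the barrier. The path's own level yields a barrier in electronic energy above the minimum at the reactant end of the path at B3LYP-D3(BJ)/def2-SVP in the gas phase that comes to 87.4 kcal/mol. A single-point evaluation on the same geometries gives a barrier in electronic energy above the minimum at the reactant end of the path at ωB97M-V/def2-TZVP//B3LYP-D3(BJ)/def2-SVP in the gas phase that comes to 89.1 kcal/mol. For the height, the blind forecast of 80.0 kcal/mol for the barrier in electronic energy above the minimum at the reactant end of the path at B3LYP-D3(BJ)/def2-SVP in the gas phase came out 7.4 kcal/mol too low.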